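In `F/[CH:8]=[CH:2]/[CH:3]=[CH2:6].N#CCOC(=O)[CH:5]=[CH2:9]>>N#CCOC(=O)[C@@H:5]1[CH2:6][CH:3]=[CH:2][C@@H:8](F)[CH2:9]1`, two carbon-carbon bonds have to be made, C6-C5 and C8-C9, and no bond has to be broken outright: C6-C3, C2-C8 and C5-C9 each drop to a single bond, while C3-C2 rises to a double bond. The new bonds join two open-chain molecules. One is a fluorinated diene, a chain of four carbons with C6 as its methylene end; at the opposite end, C8 carries one hydrogen and one fluorine, and as drawn the fluorine stands trans to C3 across the double bond to C2. The other is cyanomethyl acrylate. Its alkene carbons are C9, a methylene end, and C5, which bears one hydrogen and the ester carbonyl carbon; the single-bonded ester oxygen leads through a methylene group to the cyano group. The path treated here is the exo one, s-cis at the carbonyl group on C5, and at its transition state the reacting atoms form a ring of six atoms. In the product, a new six-carbon ring holds C5 with its ester group and C8 with its fluorine, one on either side of the methylene C9.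

For this reaction's class there is a card (a summary in numbers, counted over reactions of one class), made from 50 reactions that we computed ourselves; as drawn, each is a Diels-Alder reaction; they all pair itaconic anhydride or a monosubstituted alkene with a 1-substituted or 2-substituted open-chain diene, or a 1,1-disubstituted alkene with a 2-substituted one; where a reaction has more than one path, the card counts the one that puts the dienophile's carbonyl group on its double bond exo (away from the diene's inner carbons) and places the carbon that bears it 1,3 to the diene's substituted carbon on the new ring. A barrier counts from the separated molecules; all energies are electronic, at ωB97M-V/def2-TZVP//B3LYP-D3(BJ)/def2-SVP in the gas phase. On the card the middle eight tenths of the barriers run from 15.3 kcal/mol to 22.0 kcal/mol, around a median of 16.7 kcal/mol. On its own members, one left out at a time, the card's estimate errs by 2.0 kcal/mol on the mean and stays within two kcal/mol for 72% of them. This reaction's own estimate, made without it, is 16.7 kcal/mol. Calculated, this reaction's barrier is 15.8 kcal/mol. Held against the range that eight in ten of the card's barriers fill, this barrier lies inside it. The estimate is 0.9 kcal/mol too high; this miss is smaller than the card's mean error, 2.0 kcal/mol. The card tells the two forming bonds by their length: in each of its reactions the shorter one and the longer one; at the saddle point, eight of ten of the card's reactions show the shorter forming bond (C8-C9 here) at 2.05 Å to 2.13 Å; estimate 2.10 Å, calculation 2.09 Å; eight of ten of the card's reactions show the longer forming bond (C6-C5 here) at 2.39 Å to 2.50 Å; estimate 2.46 Å, calculation 2.45 Å.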